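`Br[C:1]([CH:7]=[CH2:6])=[CH2:3].Fc1cc(F)cc([CH:4]=[O:9])c1`

I start with the drawing. Bromine sits on C1. C1 also carries the methylene end C3 and a vinyl group that ends in C6. The aldehyde carbon C4 carries a phenyl ring with two fluorines, and O9 is its oxygen.

Here is the step: `Br[C:1]([CH:7]=[CH2:6])=[CH2:3].Fc1cc(F)cc([CH:4]=[O:9])c1>>Fc1cc(F)cc([C@@H:4]2[CH2:6][CH:7]=[C:1](Br)[CH2:3][O:9]2)c1`.

I read the changes off it. C6-C4 forms. C3-O9 forms. C7-C1 rises to a double bond. C6-C7 drops to a single bond. C1-C3 drops to a single bond. C4-O9 drops to a single bond. The reacting atoms form a ring of six atoms in an endo transition state.

The step drawn here, read from left to right, is a hetero-Diels-Alder reaction of a diene with a heterodienophile.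

How hard should this be? The forecaster reasoned that an unactivated aldehyde would be a poor partner for a plain diene. It reasoned that the strong carbonyl double bond and its poorly matched orbitals would make the approach harder than for a carbon-carbon dienophile. It thought the two fluorines would make C4 somewhat more electrophilic. The forecaster judged the bromine to be a weak perturbation of the diene.

And the energy of the whole step? The forecaster reasoned that two pi bonds would be traded for two sigma bonds. It thought the change of a carbon-oxygen double bond to a single bond would be a weaker exchange than in the all-carbon case. It expected the aldehyde to lose its conjugation with the fluorinated ring. The product should still lie below the separated reactants.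

Now I fix my frame: the setting, unless another is named: electronic energy, ωB97M-V/def2-TZVP//B3LYP-D3(BJ)/def2-SVP, the gas phase, with a barrier measured from the separated molecules. The calculation gives a 25.1 kcal/mol barrier above the separated molecules, in electronic energy at ωB97M-V/def2-TZVP//B3LYP-D3(BJ)/def2-SVP in the gas phase. The blind forecast of 33.0 kcal/mol for the barrier in electronic energy above the separated molecules at ωB97M-V/def2-TZVP//B3LYP-D3(BJ)/def2-SVP in the gas phase lies 7.9 kcal/mol over the calculated value.

I go on kind by kind. Zero-point energy comes in with a 26.9 kcal/mol barrier above the separated molecules, in electronic energy with zero-point energy at ωB97M-V/def2-TZVP//B3LYP-D3(BJ)/def2-SVP in the gas phase. Enthalpy comes with a 26.1 kcal/mol barrier above the separated molecules, in enthalpy at ωB97M-V/def2-TZVP//B3LYP-D3(BJ)/def2-SVP in the gas phase. Free energy brings a 40.1 kcal/mol barrier above the separated molecules, in free energy (harmonic, 1 atm) at ωB97M-V/def2-TZVP//B3LYP-D3(BJ)/def2-SVP in the gas phase.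

The treatment of low modes after Grimme gives each vibration an entropy between that of a harmonic oscillator and that of a free rotor, the softer the vibration the closer to the rotor, while zero-point energy and enthalpy stay harmonic. That treatment yields a 41.4 kcal/mol barrier above the separated molecules, in free energy (low modes after Grimme, 1 atm) at ωB97M-V/def2-TZVP//B3LYP-D3(BJ)/def2-SVP in the gas phase.

Now the standard state changes. The harmonic treatment shows a 38.2 kcal/mol barrier above the separated molecules, in free energy (harmonic, 1 M) at ωB97M-V/def2-TZVP//B3LYP-D3(BJ)/def2-SVP in the gas phase. The low-mode treatment shows a 39.5 kcal/mol barrier above the separated molecules, in free energy (low modes after Grimme, 1 M) at ωB97M-V/def2-TZVP//B3LYP-D3(BJ)/def2-SVP in the gas phase.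

Where do I count from? So far I have counted from the separated molecules. From the complex I find a 28.5 kcal/mol barrier above the complex of the two partners, in electronic energy at ωB97M-V/def2-TZVP//B3LYP-D3(BJ)/def2-SVP in the gas phase. The low-mode free energy from there is a 32.4 kcal/mol barrier above the complex of the two partners, in free energy (low modes after Grimme, 1 M) at ωB97M-V/def2-TZVP//B3LYP-D3(BJ)/def2-SVP in the gas phase. Counted from the complex of the two partners the barrier in electronic energy at B3LYP-D3(BJ)/def2-SVP in the gas phase is 4.8 kcal/mol higher than counted from the separated molecules. The depth of the complex is no sharp number here: in a double-zeta basis close partners borrow each other's basis functions, and that lowers both the complex and the transition state by a few kcal/mol against the separated molecules.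

Where does the step lead? The blind forecast of -14.0 kcal/mol for the reaction energy in electronic energy between the separate, relaxed molecules of the two sides at ωB97M-V/def2-TZVP//B3LYP-D3(BJ)/def2-SVP in the gas phase lies 12.5 kcal/mol over the calculated value. The separated molecules show a -26.5 kcal/mol reaction energy between the separate, relaxed molecules of the two sides, in electronic energy at ωB97M-V/def2-TZVP//B3LYP-D3(BJ)/def2-SVP in the gas phase. The path has a -21.9 kcal/mol reaction energy between the minima at the two ends of the path, in electronic energy at ωB97M-V/def2-TZVP//B3LYP-D3(BJ)/def2-SVP in the gas phase. The same path also shows a -19.0 kcal/mol reaction energy between the minima at the two ends of the path, in electronic energy at B3LYP-D3(BJ)/def2-SVP in the gas phase.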